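`CC(C)O[C:7](=[O:4])[CH:3]=[C:2]=[O:9].FC(F)(F)[CH:10]=[O:6]>>CC(C)O[C:7]1=[CH:3][C:2](=[O:9])[O:6][C@@H:10](C(F)(F)F)[O:4]1`

`CC(C)O[C:7](=[O:4])[CH:3]=[C:2]=[O:9].CC(C)[CH:10]=[O:6]>>CC(C)O[C:7]1=[CH:3][C:2](=[O:9])[O:6][C@H:10](C(C)C)[O:4]1`

The pair shown is made of two reactions of a single class: from left to right as drawn, a [4+2] cycloaddition of an alpha-oxoketene with a carbonyl compound to a 1,3-dioxin-4-one each time.

The one change between the two structures is the group on C10: a trifluoromethyl group in the trifluoromethyl member, an isopropyl group in the isopropyl member. On the left-hand side each member has two separate molecules. One is the same alpha-oxoketene in both: C7 carries O4 as a carbonyl oxygen and is joined to C3, and C3 is double-bonded to C2, which is double-bonded to O9. The other is an aldehyde, with C10 double-bonded to O6 and bearing the changed group. On the right-hand side each member has one molecule, built on a six-membered ring. The ring runs O4, C7, C3, C2, O6, C10 and back to O4. Two bonds form, the same in both members: O4-C10 and C2-O6. No atom is lost from either side. Three double bonds are gone from the drawing: C10-O6 drops to a single bond, O4-C7 drops to a single bond, and C3-C2 drops to a single bond. C7-C3 rises to a double bond. The changed group sits directly on C10, an atom whose bonds change, on both sides: on the left on the aldehyde carbon, on the right on the ring carbon between O4 and O6.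

Lower means further towards the negative; at 1.0 kcal/mol or less apart, two reaction energies are too close to call; both reaction energies are defined alike: the difference between the separate, relaxed molecules of the two sides, with the left-hand side subtracted; the reaction energies compared are electronic ones, from the single level B3LYP-D3(BJ)/def2-SVP; the four numbers rest on the structures optimised in the gas phase.

The trifluoromethyl member's reaction energy in the gas phase amounts to -23.9 kcal/mol, the isopropyl member's to -22.3 kcal/mol, so that the trifluoromethyl member lies 1.6 kcal/mol lower.

The reaction energies in a conductor-like polarizable continuum model of acetonitrile are -23.8 kcal/mol (the trifluoromethyl member) and -22.4 kcal/mol (the isopropyl member); the two differ by 1.4 kcal/mol, with the trifluoromethyl member the lower.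

Run the isopropyl member's reaction forwards and the trifluoromethyl member's backwards, on paper: the energy of that exchange is the isopropyl member's reaction energy less the trifluoromethyl member's.

The trifluoromethyl member's reaction energy shifts by +0.1 kcal/mol between the gas phase and the conductor-like model of acetonitrile; the isopropyl member's shifts by -0.1 kcal/mol; with its sign, the difference is +1.6 kcal/mol before and +1.4 kcal/mol after the change, 0.2 kcal/mol apart.

From 468 reactions of this class 824 pairs were formed and counted: one reaction energy shifts by 1.7 kcal/mol and a pair's difference by 0.5 kcal/mol (median sizes); in eight pairs out of ten the difference changes by 1.1 kcal/mol at most; a lower member is named in the gas phase in 551 pairs; in the conductor-like model of acetonitrile that member stays lower in 502, gives way in 1, and the call is too close in 48; this pair is part of that count.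

If a further pair from the class is to be judged, the difference in the gas phase serves as the estimate in the conductor-like model of acetonitrile, to within 1.1 kcal/mol eight times out of ten; in 502 of the 551 ranked pairs the lower member stays the same; for a single reaction energy the median shift is 1.7 kcal/mol, two times the difference's 0.5 kcal/mol or more; the 1.1 kcal/mol reflects how the differences scatter, not how accurate the continuum model is.

In this pair the difference changes by 0.2 kcal/mol, within the rule's 1.1 kcal/mol; and the trifluoromethyl member keeps the lower reaction energy from the gas phase to the conductor-like model of acetonitrile.

How often such an estimate holds was counted on some computed cases of the class; for further cases it may hold less often.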